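Student: For the step `COC(=O)[C:2]1=[C:9](c2cccc(Cl)c2)[C@H:3]2O[C@@H:5]1[CH:4]=[CH:8]2>>COC(=O)[c:2]1[c:9](-c2cccc(Cl)c2)[cH:3]o[cH:5]1.[CH:8]#[CH:4]`, how high is the barrier, and how much does that number depend on the level of theory?

Tutor: Begin with the bonds. No bond forms between atoms that were apart in the reactant. C3-C8 and C5-C4 break, and these are the two bonds that tie the C4-C8 bridge to the rest of the molecule. Then C3-C9 rises to a double bond, C2-C5 rises to a double bond, and C9-C2 drops to a single bond. C4-C8, a double bond in the reactant, leaves as the triple bond of the alkyne. The bridging oxygen stays on C3 and C5, the ester group stays on C2, and the chlorophenyl group stays on C9. The five-membered ring made of C2, C9, C3, the oxygen and C5 stays intact and becomes the furan ring.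

As drawn, from left to right, this step is a retro-Diels-Alder loss of an alkyne from a 7-oxanorbornadiene to a furan.

The saddle point of this step and the minima on both sides were optimised at B3LYP-D3(BJ)/def2-SVP in the gas phase. Every other level is a single point on those same geometries. That leaves two open questions. How high does the saddle point stand above the reactant? And what number does each of the other levels put on the same structures?

For the energies, barriers are counted from the reactant at its lowest located minimum; unless something else is named they are given in electronic energy, in the gas phase, at B3LYP-D3(BJ)/def2-SVP. At the level of the geometries, the calculation assigns this step a barrier in electronic energy above the reactant at its lowest located minimum at B3LYP-D3(BJ)/def2-SVP in the gas phase that comes to 39.8 kcal/mol. The first single point yields a barrier in electronic energy above the reactant at its lowest located minimum at M06-2X/6-311+G(d,p)//B3LYP-D3(BJ)/def2-SVP in the gas phase that comes to 39.5 kcal/mol. The second single point yields a barrier in electronic energy above the reactant at its lowest located minimum at ωB97X-D/6-311+G(d,p)//B3LYP-D3(BJ)/def2-SVP in the gas phase that comes to 43.7 kcal/mol.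

What about the product side, with the furan and the alkyne? The level of the geometries assigns the step a 19.3 kcal/mol reaction energy in electronic energy between the separate, relaxed molecules of the two sides at B3LYP-D3(BJ)/def2-SVP in the gas phase. The first single point brings a 16.4 kcal/mol reaction energy in electronic energy between the separate, relaxed molecules of the two sides at M06-2X/6-311+G(d,p)//B3LYP-D3(BJ)/def2-SVP in the gas phase. The second brings an 18.9 kcal/mol reaction energy in electronic energy between the separate, relaxed molecules of the two sides at ωB97X-D/6-311+G(d,p)//B3LYP-D3(BJ)/def2-SVP in the gas phase.

Now back to the barrier, and to the size of each shift, taking the levels in the same order. Set against B3LYP-D3(BJ)/def2-SVP, M06-2X/6-311+G(d,p)//B3LYP-D3(BJ)/def2-SVP moves the barrier, counted from the reactant at its lowest located minimum, by 0.3 kcal/mol, which counts as about the same, both in electronic energy in the gas phase. Set against B3LYP-D3(BJ)/def2-SVP, ωB97X-D/6-311+G(d,p)//B3LYP-D3(BJ)/def2-SVP raises the barrier, counted from the reactant at its lowest located minimum, by 3.9 kcal/mol, both in electronic energy in the gas phase.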